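Let us put the step on the board: `Fc1c(F)c(F)c([N:4]=[N+:2]=[N-:7])c(F)c1F.CN(C)C(=O)[C:6]#[N:3]>>CN(C)C(=O)[c:6]1[n:4](-c2c(F)c(F)c(F)c(F)c2F)[n:2][n:7][n:3]1`. In the azide, N4 carries a pentafluorophenyl ring, N2 stands in the middle of the chain and N7 is the terminal nitrogen. In the second molecule, C6 carries the dimethylamide group through its carbonyl carbon and is triply bonded to N3. The step drawn here, read from left to right, is a 1,3-dipolar cycloaddition of an organic azide to a cyano group. Two bonds form, N4-C6 and N7-N3. The product holds a five-membered ring of four nitrogens and one carbon, and N4 and C6 are neighbours in it.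

How high is the barrier of this step? And when we say "the barrier", which number do we mean: which kind of energy, and which level of theory? First a convention: energies are given in electronic energy at ωB97M-V/def2-TZVP//B3LYP-D3(BJ)/def2-SVP in the gas phase and a barrier is counted from the separated molecules, unless something else is named. The saddle point of this step has a barrier of 19.5 kcal/mol above the separated molecules, in electronic energy at ωB97M-V/def2-TZVP//B3LYP-D3(BJ)/def2-SVP in the gas phase.

Now we leave the bare electronic energy and go through the other kinds, one at a time, for this one saddle point. Zero-point energy is the vibrational energy that a molecule retains even in its lowest vibrational level. With that term included, the saddle point has a barrier of 20.4 kcal/mol above the separated molecules, in electronic energy with zero-point energy at ωB97M-V/def2-TZVP//B3LYP-D3(BJ)/def2-SVP in the gas phase. Next comes a barrier of 20.0 kcal/mol above the separated molecules, in enthalpy at ωB97M-V/def2-TZVP//B3LYP-D3(BJ)/def2-SVP in the gas phase. Turning to free energy, the calculation has a barrier of 33.2 kcal/mol above the separated molecules, in free energy (harmonic, 1 atm) at ωB97M-V/def2-TZVP//B3LYP-D3(BJ)/def2-SVP in the gas phase. The treatment of the low modes brings a barrier of 34.8 kcal/mol above the separated molecules, in free energy (low modes after Grimme, 1 atm) at ωB97M-V/def2-TZVP//B3LYP-D3(BJ)/def2-SVP in the gas phase. The standard state is the next thing to vary, and the harmonic treatment then gives a barrier of 31.3 kcal/mol above the separated molecules, in free energy (harmonic, 1 M) at ωB97M-V/def2-TZVP//B3LYP-D3(BJ)/def2-SVP in the gas phase. With both changes in place, the saddle point has a barrier of 32.9 kcal/mol above the separated molecules, in free energy (low modes after Grimme, 1 M) at ωB97M-V/def2-TZVP//B3LYP-D3(BJ)/def2-SVP in the gas phase.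

What happens if we hold the geometries and change only the level? Keeping the structures of the saddle point and of the minima on both sides as B3LYP-D3(BJ)/def2-SVP gave them, the barrier in electronic energy above the separated molecules in the gas phase is 15.0 kcal/mol at B3LYP-D3(BJ)/def2-SVP, 21.5 kcal/mol at B3LYP/6-31G(d), 20.3 kcal/mol at M06-2X/6-311+G(d,p), 18.3 kcal/mol at ωB97X-D/def2-SVP and 19.5 kcal/mol at ωB97M-V/def2-TZVP. Each of these levels can also be set against the level that produced the geometries. Taking each in turn, from B3LYP-D3(BJ)/def2-SVP to B3LYP/6-31G(d)//B3LYP-D3(BJ)/def2-SVP the barrier, counted from the separated molecules, rises by 6.5 kcal/mol; both barriers are in electronic energy in the gas phase. Next, from B3LYP-D3(BJ)/def2-SVP to M06-2X/6-311+G(d,p)//B3LYP-D3(BJ)/def2-SVP the barrier, counted from the separated molecules, rises by 5.3 kcal/mol; both barriers are in electronic energy in the gas phase. And lastly, from B3LYP-D3(BJ)/def2-SVP to ωB97X-D/def2-SVP//B3LYP-D3(BJ)/def2-SVP the barrier, counted from the separated molecules, rises by 3.3 kcal/mol; both barriers are in electronic energy in the gas phase.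

Where does the step lead? The step has a reaction energy that comes to -23.5 kcal/mol between the minima at the two ends of the path, in electronic energy at ωB97M-V/def2-TZVP//B3LYP-D3(BJ)/def2-SVP in the gas phase. It also has a reaction energy that comes to -18.4 kcal/mol between the minima at the two ends of the path, in electronic energy at B3LYP-D3(BJ)/def2-SVP in the gas phase.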